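`CC(C)(C)[N+:2]([BH3-:4])=[C:1](C)C>>CC(C)(C)[N:2]([BH2:4])[CH:1](C)C`

`C[C:1](C)=[N+:2](c1c(F)c(F)c(F)c(F)c1F)[BH3-:4]>>C[CH:1](C)[N:2](c1c(F)c(F)c(F)c(F)c1F)[BH2:4]`

The pair shown is made of two reactions of a single class: from left to right as drawn, a hydride shift from boron to carbon in the Lewis adduct of a borane and an imine each time.

The tert-butyl member and the pentafluorophenyl member share one reacting core, and I read that core once for the pair. On the left-hand side of each stands a single molecule. N2 is joined to C1 by a double bond and to the boron atom B4 by a single bond. C1 carries two methyl groups. B4 carries three hydrogens, and the one named H4 is the hydrogen to watch. N2 has a formal plus charge and B4 a formal minus charge.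

The right-hand side is again a single molecule. C1 now carries the former H4, B4 has two hydrogens, and N2 and B4 are drawn with no formal charge. Set the two sides next to each other and the bookkeeping is short. H4-C1 forms. B4-H4 breaks. C1-N2 stays in place but drops to a single bond.

The one group changed from member to member is the group on N2. In the tert-butyl member, N2 is bonded to a carbon that carries three methyl groups. In the pentafluorophenyl member, N2 is bonded to a carbon of a benzene ring whose other five ring carbons each carry a fluorine. On both sides of both reactions this group sits directly on N2, an atom whose bond to C1 changes. That places it one atom away from C1 and from B4.

Reaction energies are ranked with their signs, the more negative being the lower, and not ranked at 1.0 kcal/mol or less apart; either member's reaction energy is a difference between the reactant and the product, each at its lowest located minimum: right-hand side less left-hand side; the structures of reactants and products were optimised once, in the gas phase, and both media use them; the level B3LYP-D3(BJ)/def2-SVP and electronic energy are common to the four reaction energies.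

In the gas phase the reaction energy of the tert-butyl member is -30.1 kcal/mol and that of the pentafluorophenyl member -27.0 kcal/mol, so that the tert-butyl member lies 3.1 kcal/mol lower.

Taken in a conductor-like polarizable continuum model of acetonitrile, the reaction energy is -23.5 kcal/mol in the tert-butyl member's case and -19.8 kcal/mol in the pentafluorophenyl member's; the tert-butyl member's reaction energy is the lower of the two, by 3.7 kcal/mol.

Subtracting the tert-butyl member's reaction energy from the pentafluorophenyl member's gives the energy of a formal exchange: the pentafluorophenyl member's reaction forwards, the tert-butyl member's backwards.

Putting the conductor-like model of acetonitrile in place of the gas phase shifts the tert-butyl member's reaction energy by +6.6 kcal/mol and the pentafluorophenyl member's by +7.2 kcal/mol; with its sign, the difference is +3.1 kcal/mol before and +3.7 kcal/mol after the change, 0.6 kcal/mol apart.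

For 115 pairs from 80 reactions of the class, this change of medium shifts a reaction energy by 5.5 kcal/mol and the difference within a pair by 0.6 kcal/mol, median sizes; in eight pairs out of ten the difference changes by at most 1.0 kcal/mol; ranking is possible in the gas phase for 79 pairs: in the conductor-like model of acetonitrile the ranking comes out the same in 69, opposite in none, too close to call in 10; this pair is part of that count.

On a further pair from this class, take the difference as it stands in the gas phase and use that value in the conductor-like model of acetonitrile: eight pairs out of ten stay within 1.0 kcal/mol; of the 79 ranked pairs the ranking survives in 69; single reaction energies are shifted at least twice as much, 5.5 kcal/mol against 0.6 kcal/mol in the median; the 1.0 kcal/mol reflects how the differences scatter, not how accurate the continuum model is.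

This pair: a change of 0.6 kcal/mol in the difference, within the 1.0 kcal/mol that covers eight pairs in ten; and the tert-butyl member keeps the lower reaction energy from the gas phase to the conductor-like model of acetonitrile.

How often such an estimate holds was counted on some computed cases of the class; for further cases it may hold less often.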